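`CCC/[N:7]=[CH:1]/[C:3](CC)=[N+:4]=[N-:9]`

One bond has to be made in this step, N7-N9, and none has to be broken. The reaction as drawn is `CCC/[N:7]=[CH:1]/[C:3](CC)=[N+:4]=[N-:9]>>CCC[n:7]1[cH:1][c:3](CC)[n:4][n:9]1`. As drawn, from left to right, this step is a ring closure of an alpha-diazoimine to a 1,2,3-triazole.

On the left stands an open chain. N7 carries the propyl group and is joined by a double bond to C1, which bears one hydrogen. C1 is joined by a single bond to C3, and C3 carries the ethyl group and the diazo unit, in which N4 bears the formal positive charge and N9 the formal negative charge. The new bond links N9, the terminal atom of that unit, to N7, so the chain of N7, C1, C3, N4 and N9 closes on itself. The product `CCC[n:7]1[cH:1][c:3](CC)[n:4][n:9]1` holds a five-membered ring. Its ring atoms run N7, C1, C3, N4, N9 and back to N7; N7 still carries the propyl group, C3 still carries the ethyl group and C1 keeps its hydrogen. The formal charges on N4 and N9 are gone on the right-hand side.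

Throughout, by bond order is meant the Wiberg bond order in the IAO basis. Written with alternating single and double bonds, the ring shows that N7-C1 and C3-N4 each drop to a single bond and that C1-C3 rises to a double bond. N4-N9 is a bond on both sides of the arrow.

The discussion now follows the path from the reactant end to the product end. The bond to read along the way is N7-N9, and the energies need a convention. Unless something else is named, an energy here is an electronic energy at B3LYP-D3(BJ)/def2-SVP in the gas phase and a barrier is counted from the minimum at the reactant end of the path. In the calculation, 2% of the way along the stretch of the path in which the bonds change, the electronic energy at B3LYP-D3(BJ)/def2-SVP in the gas phase lies 5.6 kcal/mol above the minimum at the reactant end of the path; N7-N9 measures 2.62 Å (bond order 0.14).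

Where does the transition state lie? The transition state is reached at 29% of the stretch of the path in which the bonds change. Look again at N7 and N9. 29% of the way along the stretch of the path in which the bonds change, the electronic energy at B3LYP-D3(BJ)/def2-SVP in the gas phase lies 7.1 kcal/mol above the minimum at the reactant end of the path; N7-N9 measures 2.30 Å (bond order 0.30).

How high is the barrier? The calculation gives a barrier of 7.1 kcal/mol at B3LYP-D3(BJ)/def2-SVP in the gas phase, in electronic energy, above the minimum at the reactant end of the path. Beside it stands a barrier of 8.9 kcal/mol at ωB97M-V/def2-TZVP//B3LYP-D3(BJ)/def2-SVP in the gas phase, in electronic energy, above the minimum at the reactant end of the path.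

How far has the forming bond N7-N9 come at the transition state? Early or late is judged here by the bond order: the forming bond has come 20% of its way at the transition state (early under 40%, late over 60%), which makes it early; the place on the way, in per cent of the stretch, is a second measure. Along the path the bonds change in one stage.

Where along the stretch does N7-N9 reach the midpoint of its change? N7-N9 has made half of its change by 62% of the stretch of the path in which the bonds change.

The point at 29% of the stretch of the path in which the bonds change is not the path's end: its energy stands 32.5 kcal/mol above the minimum at the product end of the path. The step has a -25.4 kcal/mol reaction energy at B3LYP-D3(BJ)/def2-SVP in the gas phase, in electronic energy, between the minima at the two ends of the path.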